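In `CC[C:8]1=[CH:3][C@@:6](C)([C:7](=O)OC)[CH:5]=[CH:9]1`, which ring carbon takes up the ester group when it leaves the carbon that holds it? The five-membered ring has one saturated carbon, C6, which carries the methyl group and the ester group, and C7 is the carbonyl carbon of that ester. The ring double bonds join C8 to C3 and C5 to C9, and the ethyl group stands on C8. C6 has two ring neighbours, C3 and C5, and both are ends of a double bond. C3 is bonded to C8, the carbon with the ethyl group; C5 is bonded to C9, which carries a hydrogen.

The shift to the remote carbon is drawn as `CC[C:8]1=[CH:3][C@@:6](C)([C:7](=O)OC)[CH:5]=[CH:9]1>>CC[C:8]1=[CH:9][C@H:5]([C:7](=O)OC)[C:6](C)=[CH:3]1`. On this path C7-C5 forms and C7-C6 breaks. C6-C3 rises to a double bond, C9-C8 rises to a double bond, C5-C9 drops to a single bond and C8-C3 drops to a single bond. The product has hydrogen and the ester group on C5. The shift towards the group is drawn as `CC[C:8]1=[CH:3][C@:6](C)([C:7](=O)OC)[CH:5]=[CH:9]1>>CC[C:8]1=[CH:9][CH:5]=[C:6](C)[C@H:3]1[C:7](=O)OC`. On this path C7-C3 forms and C7-C6 breaks. C6-C5 rises to a double bond, C8-C9 rises to a double bond, C3-C8 drops to a single bond and C9-C5 drops to a single bond. The product has hydrogen and the ester group on C3. The two paths thus break the same bond and differ in the bond that forms. Their reactants are drawn as mirror images, but either enantiomer can take either path. How far has each new bond come at its transition state? What barrier does each path have?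

Bond orders are Wiberg bond orders in the IAO basis and charges are IAO charges, at B3LYP-D3(BJ)/def2-SVP. For the new bonds, C7-C5 has made 45% of its change in bond order at the transition state of the shift to the remote carbon path, and C7-C3 has made 47% of its change in bond order at the transition state of the shift towards the group path. Setting the old and new bonds of the shift towards the group beside each other, at the transition state of the shift towards the group path, C7-C6 and C7-C3 are about equally far along. Where do the saddle points stand between reactant and product? In the calculation, the transition state is central in both paths.

Now the energies of these structures. For all of them, the setting, unless another is named: electronic energy, ωB97M-V/def2-TZVP//B3LYP-D3(BJ)/def2-SVP, the gas phase; a barrier is measured from the reactant at its lowest located minimum. What barrier does each path have? The barrier in electronic energy above the reactant at its lowest located minimum at ωB97M-V/def2-TZVP//B3LYP-D3(BJ)/def2-SVP in the gas phase on the shift towards the group path, 31.1 kcal/mol, and that on the shift to the remote carbon path, 30.8 kcal/mol, are about the same. Set side by side, the barrier in electronic energy above the reactant at its lowest located minimum at ωB97M-V/def2-TZVP//B3LYP-D3(BJ)/def2-SVP in the gas phase of the shift to the remote carbon path and that of the shift towards the group path lie 0.3 kcal/mol apart, which counts as about the same. On the fork between C3 and C5, the shift to the remote carbon path and the shift towards the group path lie too close to name a winner.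

What of the products that the two paths reach? The reaction energy in electronic energy between the reactant and the product, each at its lowest located minimum at ωB97M-V/def2-TZVP//B3LYP-D3(BJ)/def2-SVP in the gas phase on the shift towards the group path, -3.4 kcal/mol, and that on the shift to the remote carbon path, -3.8 kcal/mol, are about the same. And the bond that both paths break, with the atoms at its ends? The two paths are about the same in the share of its change in bond order that C7-C6 has made, the charge on C7 and the charge on C6, all at the transition state. Each path still has its own receiving carbon, and the computed charges there are -0.15 e on C5 at the transition state of the shift to the remote carbon path and -0.16 e on C3 at the transition state of the shift towards the group path. A last look at the barriers, with the method of the geometries: the barrier in electronic energy above the reactant at its lowest located minimum at B3LYP-D3(BJ)/def2-SVP in the gas phase on the shift towards the group path, 27.8 kcal/mol, and that on the shift to the remote carbon path, 27.9 kcal/mol, are about the same.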